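`CC(C)[N:2]=[N+:9]=[N-:3].FC(F)(F)OC[C:4]#[CH:1]>>CC(C)[n:2]1[n:9][n:3][c:4](COC(F)(F)F)[cH:1]1`

`CC(C)[N:2]=[N+:9]=[N-:3].c1coc(C[C:4]#[CH:1])n1>>CC(C)[n:2]1[n:9][n:3][c:4](Cc2ncco2)[cH:1]1`

As drawn, from left to right, either reaction is a 1,3-dipolar cycloaddition of an azide to an alkyne.

One group is swapped between the trifluoromethoxy member and the oxazol-2-yl member, and the rest of the drawing stays the same. In the trifluoromethoxy member, the alkyne carries a trifluoromethoxy group, bonded through its oxygen to a methylene carbon. In the oxazol-2-yl member, that methylene carbon instead carries an oxazole ring, a ring of five atoms (one oxygen, one nitrogen, three carbons), attached through the carbon between oxygen and nitrogen. The azide is isopropyl azide in both: a chain N2, N9, N3, with N9 in the middle and the isopropyl group on N2. The alkyne is terminal: C1 bears a hydrogen and C4 bears the methylene carbon. Two bonds form, N2-C1 and N3-C4, and none is drawn as breaking. N2-N9, N9-N3 and C1-C4 stay in place as ring bonds of the product. The changed group therefore sits one atom away from C4, an atom that gains a bond, with the methylene carbon between them. Each product is a triazole, a ring of five atoms. Its ring runs N2, N9, N3, C4, C1, with the isopropyl group on N2 and the methylene carbon, still holding the changed group, on C4.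

Which barrier is the lower is said only for gaps over 1.0 kcal/mol; both levels use one set of geometries, optimised at B3LYP-D3(BJ)/def2-SVP; either member's barrier starts from the separated molecules; the kind of energy and the medium stay the same throughout: electronic energy, in the gas phase.

The trifluoromethoxy member's barrier stands at 16.6 kcal/mol and the oxazol-2-yl member's at 19.1 kcal/mol at B3LYP/def2-SVP; the gap is 2.5 kcal/mol, and the lower barrier is the trifluoromethoxy member's.

At B3LYP-D3(BJ)/def2-SVP, the trifluoromethoxy member has a barrier of 11.0 kcal/mol and the oxazol-2-yl member one of 13.5 kcal/mol; the trifluoromethoxy member's is the lower by 2.5 kcal/mol.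

From B3LYP/def2-SVP to B3LYP-D3(BJ)/def2-SVP the trifluoromethoxy member's barrier moves by -5.6 kcal/mol and the oxazol-2-yl member's by -5.6 kcal/mol: taken as the oxazol-2-yl member's barrier less the trifluoromethoxy member's, the gap is +2.5 kcal/mol before the change and after, the same to the tenth.

Among 510 counted pairs that 385 reactions of the class form, a gap moves by 0.6 kcal/mol in the median where a barrier moves by 6.4 kcal/mol (sizes alone), and by 1.4 kcal/mol or less in eight pairs of ten; where the gap is called at B3LYP/def2-SVP, in 263 pairs, the order holds at B3LYP-D3(BJ)/def2-SVP in 197, turns in 7 and is too close to call in 59; this pair is among those counted.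

When a further pair of the class is taken up, carry the gap over from B3LYP/def2-SVP to B3LYP-D3(BJ)/def2-SVP unchanged and allow 1.4 kcal/mol, which covers eight cases of ten; a single barrier is another matter: its median move, 6.4 kcal/mol, is at least twice the gap's, 0.6 kcal/mol; what is counted is what the change of level does to a pair's gap, not the error of either level.

Worked on this pair: a move of 0.0 kcal/mol, within the allowance of 1.4 kcal/mol; the pair's order holds: the trifluoromethoxy member has the lower barrier at B3LYP/def2-SVP and at B3LYP-D3(BJ)/def2-SVP.

How often such an estimate holds was counted on some computed cases of the class; for further cases it may hold less often.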